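Nitro member: `C/[N:6]=[CH:9]/[C:8]([N+](=O)[O-])=[C:3](C)[CH3:1]>>C[NH:6]/[CH:9]=[C:8](/[N+](=O)[O-])[C:3](C)=[CH2:1]`. Cyclobutyl member: `C/[N:6]=[CH:9]/[C:8](C1CCC1)=[C:3](C)[CH3:1]>>C[NH:6]/[CH:9]=[C:8](/C1CCC1)[C:3](C)=[CH2:1]`.

The pair shown is made of two reactions of a single class: from left to right as drawn, a [1,5] sigmatropic shift of hydrogen from a methyl group, cis to the imine carbon and facing the lone pair of nitrogen, to the nitrogen of a 1-azadiene, giving a dienamine each time.

The single change: C8 bears a nitro group in the nitro member and a cyclobutyl group in the cyclobutyl member. Left-hand side, both members: an azadiene, with N6 double-bonded to C9, C9 single-bonded to C8, and C8 double-bonded to C3. C3 carries two methyl groups, and C1 is the one that holds H1. Right-hand side, both members: a dienamine, where N6 carries the former H1 and C1 has become a methylene end on C3. H1-N6 is the new bond, and H1-C1 is lost. C1-C3 rises to a double bond, and C8-C9 rises to a double bond. C3-C8 drops to a single bond, and C9-N6 drops to a single bond. The changed group stands on C8 on each side, directly on an atom whose bonds change: C8 is bonded to C9 and to C3, and both of those bonds are on the list above. C8 lies two bonds from N6 and two bonds from C1, the atoms that trade H1.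

Which member has the lower, that is the more negative, reaction energy is said only for differences above 1.0 kcal/mol; neither the kind of energy nor the medium changes: each number is an electronic reaction energy in the gas phase; at neither level is a structure relaxed again: reactants and products stand as optimised at B3LYP-D3(BJ)/def2-SVP; one definition serves both members: right-hand side less left-hand side, taken between the reactant and the product, each at its lowest located minimum.

The nitro member's reaction energy at B3LYP-D3(BJ)/def2-SVP amounts to -4.5 kcal/mol, the cyclobutyl member's to 1.5 kcal/mol: a difference of 6.0 kcal/mol, and the nitro member lies lower.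

For the reaction energy at B3LYP-D3(BJ)/def2-TZVP the calculation returns -4.7 kcal/mol for the nitro member and 1.4 kcal/mol for the cyclobutyl member, so that the nitro member lies 6.1 kcal/mol lower.

The difference, the cyclobutyl member's reaction energy less the nitro member's, is what a formal exchange would cost or give: the cyclobutyl member's reaction forwards together with the nitro member's backwards.

The shifts from B3LYP-D3(BJ)/def2-SVP to B3LYP-D3(BJ)/def2-TZVP are -0.2 kcal/mol (the nitro member) and -0.1 kcal/mol (the cyclobutyl member); the difference between the two changes by 0.1 kcal/mol, from +6.0 kcal/mol to +6.1 kcal/mol.

The count for this class covers 57 pairs built from 46 reactions: a pair's difference changes by a median of 0.2 kcal/mol, against 0.3 kcal/mol for a reaction energy alone, both as sizes; in eight pairs out of ten the change is 0.8 kcal/mol or less; 50 pairs can be ranked at B3LYP-D3(BJ)/def2-SVP, and at B3LYP-D3(BJ)/def2-TZVP the ranking is unchanged in 46, reversed in none and lost, as too close, in 4; this pair is part of that count.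

For a pair of the class that was not counted, take the difference as it stands at B3LYP-D3(BJ)/def2-SVP and use that value at B3LYP-D3(BJ)/def2-TZVP: eight pairs out of ten stay within 0.8 kcal/mol; the ranking is kept in 46 of 50 ranked pairs; for a single reaction energy the median shift is 0.3 kcal/mol, above the difference's 0.2 kcal/mol yet under two times that; the accuracy of either level is not what these counts test.

Held against that rule, this pair's difference changes by 0.1 kcal/mol, within the rule's 0.8 kcal/mol; the nitro member stays the lower member, at B3LYP-D3(BJ)/def2-SVP and at B3LYP-D3(BJ)/def2-TZVP.

How often such an estimate holds was counted on some computed cases of the class; for further cases it may hold less often.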